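Two bonds have to be made in `F[C:6]F.C[C:8](Cl)=[CH2:5]>>C[C@@:8]1(Cl)[C:6](F)(F)[CH2:5]1`: C6-C5 and C6-C8. No bond is drawn as breaking. C5-C8 drops to a single bond. The step drawn here, read from left to right, is an addition of a singlet carbene to an alkene (cyclopropanation). C6 bears two fluorine atoms and is bonded to nothing else on the left of the arrow. C8 bears a methyl group and a chlorine atom, and C5 is a methylene end. Both new bonds run to C6. The product holds a three-membered ring.

How high is the saddle point between these two ends of the step? What becomes of that height when the kind of energy changes, and from which starting point is it counted? One saddle point can carry several correct numbers, and each of them needs its convention named.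

The first number needs a setting: the setting, unless another is named: electronic energy, ωB97M-V/def2-TZVP//B3LYP-D3(BJ)/def2-SVP, the gas phase; a barrier is measured from the separated molecules. The calculation gives the step a barrier above the separated molecules, in electronic energy at ωB97M-V/def2-TZVP//B3LYP-D3(BJ)/def2-SVP in the gas phase that comes to 7.8 kcal/mol. The next term brings a barrier above the separated molecules, in electronic energy with zero-point energy at ωB97M-V/def2-TZVP//B3LYP-D3(BJ)/def2-SVP in the gas phase that comes to 9.2 kcal/mol. Then comes a barrier above the separated molecules, in enthalpy at ωB97M-V/def2-TZVP//B3LYP-D3(BJ)/def2-SVP in the gas phase that comes to 8.6 kcal/mol. Next stands a barrier above the separated molecules, in free energy (harmonic, 1 atm) at ωB97M-V/def2-TZVP//B3LYP-D3(BJ)/def2-SVP in the gas phase that comes to 20.6 kcal/mol. The low modes receive their own treatment in a barrier above the separated molecules, in free energy (low modes after Grimme, 1 atm) at ωB97M-V/def2-TZVP//B3LYP-D3(BJ)/def2-SVP in the gas phase that comes to 20.9 kcal/mol.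

The standard state of a free energy for dissolved molecules is a fixed concentration of each species, the reference that a pressure provides for a gas. On that footing the harmonic count carries a barrier above the separated molecules, in free energy (harmonic, 1 M) at ωB97M-V/def2-TZVP//B3LYP-D3(BJ)/def2-SVP in the gas phase that comes to 18.7 kcal/mol. The low-mode count carries a barrier above the separated molecules, in free energy (low modes after Grimme, 1 M) at ωB97M-V/def2-TZVP//B3LYP-D3(BJ)/def2-SVP in the gas phase that comes to 19.0 kcal/mol.

Where does the count begin? Every barrier so far starts from the separated molecules. The two partners also form a complex at the reactant end of the path, and that minimum is a zero of its own. From there the step has a barrier above the complex of the two partners, in electronic energy at ωB97M-V/def2-TZVP//B3LYP-D3(BJ)/def2-SVP in the gas phase that comes to 10.1 kcal/mol. Free energy from that same zero gives a barrier above the complex of the two partners, in free energy (harmonic, 1 atm) at ωB97M-V/def2-TZVP//B3LYP-D3(BJ)/def2-SVP in the gas phase that comes to 13.4 kcal/mol. Counted from the complex of the two partners the barrier in electronic energy at B3LYP-D3(BJ)/def2-SVP in the gas phase is 4.2 kcal/mol higher than counted from the separated molecules. One caution: in a basis of this size each partner borrows the other's basis functions once the two are close, which lowers the complex and the transition state by a few kcal/mol against the separated molecules (basis-set superposition).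

Where does the step lead? The step ends with a reaction energy of -43.7 kcal/mol between the minima at the two ends of the path, in electronic energy at ωB97M-V/def2-TZVP//B3LYP-D3(BJ)/def2-SVP in the gas phase. The path also carries a reaction energy of -46.9 kcal/mol between the minima at the two ends of the path, in electronic energy at B3LYP-D3(BJ)/def2-SVP in the gas phase.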